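A silyl group sits on the nitrogen of an amide, and the carbonyl carbon next to that nitrogen bears a substituted benzene ring: `COc1cccc([C:7](=[O:5])[N:3](C)[SiH3:6])c1>>COc1cccc(/[C:7]([O:5][SiH3:6])=[N:3]\C)c1`. As drawn, from left to right, this step is a 1,3-shift of a silyl group from nitrogen to oxygen.

What does each reacting atom bear in the reactant? N3 has three single bonds: to C7, to a methyl group and to Si6. Si6 carries three hydrogens, and N3 is its fourth neighbour. C7 is the carbonyl carbon, with a double bond to O5, a single bond to N3 and a single bond to the benzene ring. O5 is bonded to C7 alone. Both molecules are neutral as drawn, and no atom in either carries a formal charge.

Where does the remaining substituent stand? A methoxy group sits on the benzene ring, meta to the ring carbon that carries the amide group. No bond of the ring, the methoxy group or the methyl group changes as drawn.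

Which atoms take part? The four reacting atoms form a chain, Si6, N3, C7, O5. N3 and O5 are both bonded to C7, so a single carbon separates the site that the silyl group leaves from the site that receives it.

Which bonds change? Si6-O5 forms and Si6-N3 breaks. N3-C7 rises to a double bond, and C7-O5 drops to a single bond.

What is new in the product, `C/[N:3]=[C:7](/[O:5][SiH3:6])c1cccc(OC)c1`? O5 now bears C7 and Si6, and N3 bears C7 and the methyl group through a carbon-nitrogen double bond.

Both barriers count from the reactant at its lowest located minimum, at B3LYP-D3(BJ)/def2-SVP in the gas phase, with geometries and harmonic frequencies of that level; in this class one molecule passes through the saddle point. Zero-point energy is what a molecule's vibrations keep at absolute zero; a barrier takes in its change from starting point to saddle point. A correction of -0.4 kcal/mol leads from 11.2 kcal/mol in electronic energy to 10.8 kcal/mol with zero-point energy. 104 reactions counted for the class: a median correction of -0.5 kcal/mol, four in five between -0.8 kcal/mol and -0.3 kcal/mol. What to try on a further reaction of the class: take off 0.5 kcal/mol, allow a margin of 0.3 kcal/mol; at least four cases in five stayed inside that. Here: 10.7 kcal/mol with the median correction, 10.8 kcal/mol by the calculation: 0.1 kcal/mol apart, inside the margin.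

How often such an estimate holds was counted on some computed cases of the class; for further cases it may hold less often.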